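Which bond has to be made and which has to be broken in `C/[N:9]=[C:7](C(F)F)/[CH:2]=[CH:1]\[O:4][Si:8](C)(C)C>>C[N:9](/[C:7](C(F)F)=[CH:2]\[CH:1]=[O:4])[Si:8](C)(C)C`? N9-Si8 has to be made, and O4-Si8 has to be broken. As drawn, from left to right, this step is a 1,5-shift of a silyl group from oxygen to nitrogen.

What does the reactant look like around these bonds? It is an open chain of five atoms, N9, C7, C2, C1 and O4, with one double bond between N9 and C7 and another between C2 and C1. Si8 stands at the oxygen end of this chain, bonded to O4, and it bears three methyl groups.

What sits on the atoms of the chain? N9 carries a methyl group, drawn trans to C2 across the double bond to C7. C7 carries a difluoromethyl group. C2 and C1 carry one hydrogen each. Across the double bond between C2 and C1, C7 and O4 are drawn cis. O4 is bonded to C1 and Si8 alone.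

What becomes of the bonds along the chain? N9-C7 drops to a single bond, and C7-C2 rises to a double bond. C2-C1 drops to a single bond, and C1-O4 rises to a double bond.

What is new in the product? N9 now bears three single bonds, to its methyl group, to C7 and to the trimethylsilyl group through Si8. C1 is now an aldehyde carbon, with its hydrogen and a double bond to O4. Across the double bond between C7 and C2, N9 and C1 are drawn cis.

Gas phase, electronic energies, barriers from the reactant at its lowest located minimum; the geometries come from B3LYP-D3(BJ)/def2-SVP. -3.4 kcal/mol: by so much this step's barrier moves from B3LYP/def2-SVP, 13.7 kcal/mol, to B3LYP-D3(BJ)/def2-SVP, 10.3 kcal/mol. Over 37 steps of the class, computed alike, that change has a median of -1.5 kcal/mol; its middle eight tenths run from -5.9 kcal/mol to -1.0 kcal/mol: this step lies inside that span. In eight of ten or more of these steps the class's median, added to the barrier at B3LYP/def2-SVP, gave the barrier at B3LYP-D3(BJ)/def2-SVP to within 4.4 kcal/mol: on a next step of the class computed alike allow for that much. Held against this step: the sum, 12.2 kcal/mol, lies 1.9 kcal/mol from the barrier at B3LYP-D3(BJ)/def2-SVP, 10.3 kcal/mol: inside the allowance.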